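`C/[CH:3]=[CH:8]/[CH:4]=[CH2:5].O=C1C=CC(=O)[CH:2]=[C:7]1Br>>C[C@@H:3]1[CH:8]=[CH:4][CH2:5][C@@:7]2(Br)C(=O)C=CC(=O)[C@@H:2]12`

`F/[CH:3]=[CH:8]/[CH:4]=[CH2:5].O=C1C=CC(=O)[CH:2]=[C:7]1Br>>O=C1C=CC(=O)[C@@H:2]2[C@@H:3](F)[CH:8]=[CH:4][CH2:5][C@:7]12Br`

Read from left to right, both reactions drawn here are of one class: each is a Diels-Alder reaction.

Swap one group on the diene and you have the whole difference between these two reactions: the methyl member carries a methyl group on C3, and the fluoro member carries a fluoro group on that same carbon. Everything else is common to both. The diene in each is a chain of four carbons, C3, C8, C4 and C5, with double bonds at C8-C3 and C5-C4 and a bare methylene end at C5. Its partner is bromobenzoquinone, a six-membered ring with two ketone carbonyls and two ring double bonds. One of those is C7-C2, where C7 carries the bromine and C2 a hydrogen. Two new bonds form, C5-C7 and C3-C2, and no bond breaks. C8-C3, C5-C4 and C7-C2 each drop to a single bond, and C4-C8 rises to a double bond. The changed group sits directly on C3, an atom that takes one of the new bonds. Each product has a new six-membered ring of C2, C3, C8, C4, C5 and C7, fused to the quinone ring along C7-C2. Bromine stays on C7, the methyl or fluoro group stays on C3, and both carbonyls and the other quinone double bond are untouched.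

The geometries come from B3LYP-D3(BJ)/def2-SVP for both levels; which barrier is the lower is said only for gaps over 1.0 kcal/mol; both members' barriers are counted from the separated molecules; all barriers here are electronic energies in the gas phase. The members are compared by their exo transition states, and the endo ones are left out.

At B3LYP-D3(BJ)/def2-SVP one finds a barrier of 8.7 kcal/mol for the methyl member and of 12.0 kcal/mol for the fluoro member; the gap is 3.3 kcal/mol, and the lower barrier is the methyl member's.

At ωB97M-V/def2-TZVP the calculation gives 15.7 kcal/mol for the methyl member and 18.3 kcal/mol for the fluoro member; the gap is 2.6 kcal/mol, and the lower barrier is the methyl member's.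

Going from B3LYP-D3(BJ)/def2-SVP to ωB97M-V/def2-TZVP, the barrier of the methyl member moves by +7.0 kcal/mol, that of the fluoro member by +6.3 kcal/mol; the gap between the two, counted as the fluoro member's barrier less the methyl member's, changes from +3.3 kcal/mol to +2.6 kcal/mol, by 0.7 kcal/mol.

With 3,504 pairs of 3,747 reactions of this class counted, a barrier's move has a median size of 6.8 kcal/mol, a gap's move one of 0.4 kcal/mol, and eight of ten gaps move by no more than 0.8 kcal/mol; the order that is called at B3LYP-D3(BJ)/def2-SVP, in 2,050 pairs, stands at ωB97M-V/def2-TZVP in 1,708, is turned round in 3 and is too close to call in 339; the count holds this pair too.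

Should a further pair of this class come up, the gap at ωB97M-V/def2-TZVP is estimated as the gap at B3LYP-D3(BJ)/def2-SVP, plus or minus 0.8 kcal/mol in eight cases of ten; the barriers themselves move at least twice as far: 6.8 kcal/mol in the median against 0.4 kcal/mol; none of these numbers says how accurate either level is.

With 0.7 kcal/mol, the move of this pair's gap lies within the 0.8 kcal/mol that eight of ten keep; and the order stands: the lower barrier is the methyl member's at B3LYP-D3(BJ)/def2-SVP and at ωB97M-V/def2-TZVP.

How often such an estimate holds was counted on some computed cases of the class; for further cases it may hold less often.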